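Question: how does the reaction `O[CH3:5].C=[C:9]=[C:3](C)[CH:7]=[CH2:6]>>C=[C:9](/[C:3](C)=[CH:7]\[CH3:6])[CH2:5]O` run along its path, where does its transition state lie, and how high is its barrier?

Start with the groups on the reacting atoms. In `O[CH3:5]` the carbon C5 bears a hydroxyl group and the hydrogen H5. In `C=[C:9]=[C:3](C)[CH:7]=[CH2:6]` the carbon C9 is the middle atom of an allene, with an unlabelled methylene end on one side and C3 on the other. C3 bears a methyl group and is joined to the vinyl group made of C7 and the terminal methylene C6. The product is `C=[C:9](/[C:3](C)=[CH:7]\[CH3:6])[CH2:5]O`. Comparing the two sides, C5-H5 breaks, C6-H5 forms and C5-C9 forms. Within the carbon chain, C9-C3 drops to a single bond, C3-C7 rises to a double bond, and C6-C7 drops to a single bond. The reacting atoms H5, C5, C9, C3, C7 and C6 form a ring of six atoms at the transition state.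

What would one expect from the structures alone? The forecaster reasoned that a cyclic transfer of this kind should run in a single continuous stage. The forecaster judged that the bond from carbon to hydrogen in the alcohol would be hard to break, and that the hydroxyl group would help only weakly. It reasoned that the hydrocarbon partner would offer no polar help, so the climb should be that of an unactivated pair, eased somewhat by the loss of the allene. The forecaster thought that the hydrogen would leave C5 before its new bond to C6 is made, since the receiving carbon should be only partly ready for it. The forecaster argued that such a climb with a good driving force should place the transition state midway.

Now the calculation, and two conventions to begin with: energies are given in electronic energy at B3LYP-D3(BJ)/def2-SVP in the gas phase, unless something else is named, and a barrier is counted from the complex of the two partners; by bond order is meant the Wiberg bond order in the IAO basis.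

Look at the hydrogen H5 between its two carbons, and at the distance from C5 to C9: at 24% of the stretch of the path in which the bonds change the electronic energy at B3LYP-D3(BJ)/def2-SVP in the gas phase is 46.7 kcal/mol above the complex of the two partners, with C6-H5 at 1.37 Å (bond order 0.45), C5-C9 at 2.53 Å (0.21), C5-H5 at 1.44 Å (0.48). As for the saddle point, the transition state lies at 29% of the stretch of the path in which the bonds change. The climb comes out as a 48.1 kcal/mol barrier in electronic energy above the complex of the two partners at B3LYP-D3(BJ)/def2-SVP in the gas phase. A single-point energy on the same geometry yields a 55.4 kcal/mol barrier in electronic energy above the complex of the two partners at ωB97M-V/def2-TZVP//B3LYP-D3(BJ)/def2-SVP in the gas phase. On the height, the blind forecast of 36.0 kcal/mol for the barrier in electronic energy above the complex of the two partners at B3LYP-D3(BJ)/def2-SVP in the gas phase was 12.1 kcal/mol too low.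

The next thing to look at is the carbon-carbon bond near the product end of the stretch, with the former H5 now on C6: at 97% of the stretch of the path in which the bonds change the electronic energy at B3LYP-D3(BJ)/def2-SVP in the gas phase is 1.2 kcal/mol above the complex of the two partners, with C6-H5 at 1.08 Å (bond order 0.93), C5-C9 at 1.88 Å (0.86), C5-H5 at 2.14 Å (0.01).

Three questions remain. The blind forecast that the path would run in one stage holds: the path has a single stage. For the place of the saddle point, the forecast that the transition state would be central holds: judged by how far the bond changes have come, the transition state is central. The sequence of the two bonds to H5: the forecast that C5-H5 would change before C6-H5 along the path stays open: the calculation does not settle it.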